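`[CH2:9]=[CH:8][CH2:4][O:3][CH:1]=[S:5]`

Bonds to make and break: S5-C9 and O3-C4, in `[CH2:9]=[CH:8][CH2:4][O:3][CH:1]=[S:5]>>[CH2:9]([CH:8]=[CH2:4])[S:5][CH:1]=[O:3]`. The step drawn here, read from left to right, is a concerted [3,3] rearrangement of an O-allylic thiono compound to the S-allylic thiolo compound. Note to self on the reactant: an allyl chain runs from the terminal methylene C9, double-bonded to C8, through C8 to the methylene C4, and C4 is joined to O3. O3 links on to C1, which bears one hydrogen and a double bond to S5. Only hydrogens fill the remaining valences on these carbons, with no substituents to track. S5-C9 forms and O3-C4 breaks. C8-C9 drops to a single bond, C4-C8 rises to a double bond, C1-O3 rises to a double bond, and S5-C1 drops to a single bond. New in the product: S5 is the bridge between C1 and C9, O3 is a carbonyl oxygen on C1, and C4 is now the terminal methylene. Both barriers are electronic energies in the gas phase, counted from the reactant at its lowest located minimum, on geometries from B3LYP-D3(BJ)/def2-SVP. 31.3 kcal/mol at B3LYP-D3(BJ)/def2-SVP, 28.9 kcal/mol at B3LYP-D3(BJ)/def2-TZVP: this step's barrier moves by -2.4 kcal/mol between the two. For that change the class's median is -1.4 kcal/mol over 201 steps computed alike; eight of ten lie between -2.1 kcal/mol and -0.8 kcal/mol; this step lies under the lower end of that span. What carries over to a next step computed alike is the barrier at B3LYP-D3(BJ)/def2-SVP plus the class's median, with an allowance of 0.7 kcal/mol, as an estimate of the barrier at B3LYP-D3(BJ)/def2-TZVP: of the steps counted, eight of ten or more bear that out. This step's own two misses: 2.4 kcal/mol with nothing added, 1.0 kcal/mol with the median added (29.9 kcal/mol against 28.9 kcal/mol); the second is outside the allowance. This step is itself among the 201 steps counted.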